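`CC(C)(C)[C@@H:4]1[CH2:9][C@H:6]2[CH:7]=[CH:1][C@@H:8]1[CH:5]=[CH:11]2>>CC(C)(C)[CH:4]=[CH2:9].[cH:6]1[cH:7][cH:1][cH:8][cH:5][cH:11]1`

`O=C(C(F)(F)F)[C@@H:4]1[CH2:9][C@@H:6]2[CH:7]=[CH:1][C@H:8]1[CH:5]=[CH:11]2>>O=C(C(F)(F)F)[CH:4]=[CH2:9].[cH:6]1[cH:7][cH:1][cH:8][cH:5][cH:11]1`

The two reactions shown share their class: either one, taken from left to right as drawn, is a retro-Diels-Alder loss of an alkene from a bicyclooctadiene to an arene.

The tert-butyl member and the trifluoroacetyl member share one carbon skeleton on the left and one benzene on the right. The left-hand side of each holds a single molecule, a bicyclic diene with bridgeheads C6 and C8. Three bridges join these two atoms: C7 and C1 with a double bond between them, C5 and C11 with a double bond between them, and the saturated pair C4 and C9. The right-hand side holds two molecules: benzene, built from C6, C7, C1, C8, C5 and C11, and an alkene built from C4 and C9. Two single bonds are gone, C6-C9 and C8-C4. C4-C9 rises to a double bond. C6-C7, C6-C11, C1-C8 and C8-C5, single on the left, and C7-C1 and C5-C11, double on the left, are bonds of the benzene ring on the right. The one group changed sits on C4: tert-butyl in the tert-butyl member, and trifluoroacetyl, attached through its carbonyl carbon, in the trifluoroacetyl member. On the left, that carbon is one end of the C8-C4 bond that breaks. On the right, it is the substituted end of the alkene, with C9 as the methylene end.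

Only the medium changes; the reaction energies stay electronic and at B3LYP-D3(BJ)/def2-SVP; right-hand side less left-hand side, taken between the separate, relaxed molecules of the two sides: that is either member's reaction energy; lower means more negative or less positive, and a lower member is named only where the two differ by more than 1.0 kcal/mol; the structures of reactants and products were optimised once, in the gas phase, and both media use them.

The reaction energies in the gas phase are -8.4 kcal/mol (the tert-butyl member) and -5.1 kcal/mol (the trifluoroacetyl member): a difference of 3.3 kcal/mol, and the tert-butyl member lies lower.

The tert-butyl member's reaction energy in a conductor-like polarizable continuum model of toluene amounts to -9.2 kcal/mol, the trifluoroacetyl member's to -6.0 kcal/mol: a difference of 3.2 kcal/mol, and the tert-butyl member lies lower.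

The difference, the trifluoroacetyl member's reaction energy less the tert-butyl member's, is what a formal exchange would cost or give: the trifluoroacetyl member's reaction forwards together with the tert-butyl member's backwards.

The tert-butyl member's reaction energy shifts by -0.8 kcal/mol between the gas phase and the conductor-like model of toluene; the trifluoroacetyl member's shifts by -0.9 kcal/mol; the difference between the two changes by 0.1 kcal/mol, from +3.3 kcal/mol to +3.2 kcal/mol.

The count for this class covers 74 pairs built from 79 reactions: this change of medium shifts a reaction energy by 0.7 kcal/mol and the difference within a pair by 0.1 kcal/mol, median sizes; in eight pairs out of ten the difference changes by at most 0.4 kcal/mol; a lower member is named in the gas phase in 34 pairs; in the conductor-like model of toluene that member stays lower in 33, gives way in none, and the call is too close in 1; this pair is one of the pairs counted for the class.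

If a further pair from the class is to be judged, the difference in the gas phase is kept as the estimate in the conductor-like model of toluene, with 0.4 kcal/mol either way covering eight cases out of ten; of the 34 ranked pairs the ranking survives in 33; a difference changes by 0.1 kcal/mol in the median, a reaction energy on its own shifts by 0.7 kcal/mol: at least twice as much; whether the continuum model is right in itself, these counts do not say.

This pair: a change of 0.1 kcal/mol in the difference, within the 0.4 kcal/mol that covers eight pairs in ten; in the gas phase as in the conductor-like model of toluene, the lower reaction energy belongs to the tert-butyl member.

How often such an estimate holds was counted on some computed cases of the class; for further cases it may hold less often.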